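In the step `CC/[CH:7]=[N+:8](/C)[O-:5].C[C:1]#[C:6]CC#N>>CC[C@H:7]1[N:8](C)[O:5][C:1](C)=[C:6]1CC#N`, the left-hand molecule holds a carbon-nitrogen double bond between C7 and N8. C7 carries an ethyl group and a hydrogen, N8 carries a methyl group and O5, and the drawing puts a positive formal charge on N8 and a negative one on O5. The right-hand molecule holds a triple bond between C1 and C6. C1 carries a methyl group, and C6 carries a methylene group that leads on to the cyano group. The step drawn here, read from left to right, is a 1,3-dipolar cycloaddition of a nitrone to an alkyne.

Two bonds form: C7-C6 and O5-C1. C7 thus becomes bonded to the alkyne carbon with the cyano-bearing side chain, and O5 to the alkyne carbon with the methyl group. In the product, C7, N8, O5, C1 and C6 make up a ring of five atoms. C7-N8 drops to a single bond, C6-C1 is a double bond in the drawn ring, and N8-O5 is drawn as a single bond on both sides. The drawn product has no formal charge on N8 or O5, and C7 is a stereocentre there, bearing its ethyl group, its hydrogen, N8 and C6.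

Bond orders are Wiberg bond orders in the IAO basis. Unless something else is named, an energy here is an electronic energy at B3LYP-D3(BJ)/def2-SVP in the gas phase, and a barrier is counted from the complex of the two partners. The pairs to look at in the calculation are C7 with C6 and O5 with C1: 3% of the way along the stretch of the path in which the bonds change the electronic energy at B3LYP-D3(BJ)/def2-SVP in the gas phase lies 10.2 kcal/mol above the complex of the two partners; C7-C6 measures 2.68 Å (bond order 0.05), O5-C1 measures 2.51 Å (0.06). Where does the transition state lie? The transition state is reached at 41% of the stretch of the path in which the bonds change. How high does that saddle point stand? The climb comes out as a barrier of 19.3 kcal/mol in electronic energy above the complex of the two partners at B3LYP-D3(BJ)/def2-SVP in the gas phase, beside a barrier of 21.2 kcal/mol in electronic energy above the complex of the two partners at ωB97M-V/def2-TZVP//B3LYP-D3(BJ)/def2-SVP in the gas phase. How far have the bond changes come at that point? Judged by how far the bond changes have come at the transition state, 31% on average (under 40% early, over 60% late), the transition state is early; the per cent of the stretch says where it lies on the way, which is another measure. Along the path the bonds change in one stage.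

Beyond the transition state, C7 with C6 and O5 with C1 are again the pairs to look at: 51% of the way along the stretch of the path in which the bonds change the electronic energy at B3LYP-D3(BJ)/def2-SVP in the gas phase lies 17.7 kcal/mol above the complex of the two partners; C7-C6 measures 2.07 Å (bond order 0.48), O5-C1 measures 2.02 Å (0.43). At 51% of that stretch the path is not yet at its end: the energy there lies 57.6 kcal/mol above the minimum at the product end of the path. The step has a reaction energy of -39.9 kcal/mol in electronic energy between the minima at the two ends of the path at B3LYP-D3(BJ)/def2-SVP in the gas phase.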